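`C[C:9]1=[CH:5][CH:7]=[CH:3]CC1.O=[N+]([O-])[C:4]#[C:8]C(F)(F)F>>C[C@:9]12CC[C@H:3]([CH:7]=[CH:5]1)[C:4]([N+](=O)[O-])=[C:8]2C(F)(F)F`

`N#C[C:9]1=[CH:5][CH:7]=[CH:3]CC1.O=[N+]([O-])[C:4]#[C:8]C(F)(F)F>>N#C[C@@:9]12CC[C@@H:3]([CH:7]=[CH:5]1)[C:4]([N+](=O)[O-])=[C:8]2C(F)(F)F`

Read from left to right, both reactions drawn here are of one class: each is a Diels-Alder reaction with an alkyne as the dienophile.

In the methyl member and the cyano member alike, the alkyne is one and the same molecule: its triple bond C4-C8 carries a nitro group on C4 and a trifluoromethyl group on C8. The diene has the same six-membered carbon ring in both. The double bonds C9-C5 and C7-C3 are joined by the single bond C5-C7, and two methylene groups close the ring from C3 back to C9. Two bonds form in both reactions: C9-C8 and C3-C4. No bond breaks. As drawn, C9-C5 drops to a single bond, C7-C3 drops to a single bond, C5-C7 rises to a double bond, and C8-C4 goes from triple to double. The two members differ in one group, the substituent on C9: a methyl group in the methyl member, a cyano group in the cyano member. C9 is one end of the diene and gains a bond, which places the changed group directly on a reacting atom. C3, the other end, bears a hydrogen in both. Each product is a bicyclic diene in which C9 and C3 are bridgeheads linked by three two-carbon bridges: the methylene pair, C5-C7 and C4-C8. C9 is now a quaternary carbon bearing the methyl or the cyano group, and the nitro and trifluoromethyl groups stand on the double bond C4-C8.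

No lower barrier is named where the two lie within 1.0 kcal/mol; the numbers compared are electronic energies in the gas phase; the two barriers have the same kind of zero: the separated molecules; each structure is the one optimised at B3LYP-D3(BJ)/def2-SVP, whatever the level of its energy.

At M06-2X/def2-TZVP the barrier is 6.7 kcal/mol for the methyl member and 12.2 kcal/mol for the cyano member: the methyl member has the lower barrier, by 5.5 kcal/mol.

For the methyl member the barrier at ωB97M-V/def2-TZVP is 6.8 kcal/mol, for the cyano member it is 12.1 kcal/mol, a gap of 5.3 kcal/mol with the methyl member as the lower.

The change from M06-2X/def2-TZVP to ωB97M-V/def2-TZVP moves the methyl member's barrier by +0.1 kcal/mol and the cyano member's by -0.1 kcal/mol; the cyano member's barrier less the methyl member's makes a gap of +5.5 kcal/mol before the change and of +5.3 kcal/mol after, a move of 0.2 kcal/mol.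

Among 107 counted pairs that 150 reactions of the class form, the median size of a barrier's move is 0.3 kcal/mol, that of a gap's move 0.2 kcal/mol; 0.3 kcal/mol or less is the move of eight gaps in ten; where the gap is called at M06-2X/def2-TZVP, in 65 pairs, the order holds at ωB97M-V/def2-TZVP in 62, turns in none and is too close to call in 3; this pair is among those counted.

Should a further pair of this class come up, the gap at M06-2X/def2-TZVP stands for the gap at ωB97M-V/def2-TZVP, give or take 0.3 kcal/mol in eight cases of ten; a barrier by itself moves by 0.3 kcal/mol in the median, more than a gap (0.2 kcal/mol) but less than twice as far; what is counted is what the change of level does to a pair's gap, not the error of either level.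

Here the gap moves by 0.2 kcal/mol, which is within the allowance of 0.3 kcal/mol; the order of the two holds, with the methyl member the lower at M06-2X/def2-TZVP as at ωB97M-V/def2-TZVP.

How often such an estimate holds was counted on some computed cases of the class; for further cases it may hold less often.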